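`[Rh+2:1]<-1<-2<-3<-4(<-[cH]5[cH-]4[cH]1[cH]3[cH]52)([O:4]C(C)=[O:2])<-[n:3]1c2ccccc2ncc1-c1[cH:5]cc(s1)C`

We begin with what stays put on both sides of the step: Rh1-N3 and Rh1-O4 remain, the carbocyclic ring stays on the metal, and the methyl stays on the thiophene. On the board we have `[Rh+2:1]<-1<-2<-3<-4(<-[cH]5[cH-]4[cH]1[cH]3[cH]52)([O:4]C(C)=[O:2])<-[n:3]1c2ccccc2ncc1-c1[cH:5]cc(s1)C>>[Rh+2:1]<-1<-2<-3<-4<-5(<-[cH]6[cH]5[cH]2[cH]3[cH-]46)(<-[O:4]=C([OH:2])C)[c:5]2cc(C)sc2-c2[n:3]1c1c(nc2)cccc1`.

At the start Rh1 holds cyclopentadienyl and acetate, and N3 of the quinoxaline also sits on the metal. C5 is the thiophene carbon next to the one bearing the quinoxaline. At the start C5 is within reach of Rh1, a contact that is not drawn. In the drawing Rh1-C5 and H5-O2 form while C5-H5 breaks, and O4 becomes the carbonyl oxygen of an acetic acid held on Rh1. As drawn, the step is a metalation of an aromatic carbon by rhodium, with the proton passed to a bound carboxylate. The complex carries one positive charge overall, and no counterion was included. The origin of both energies and geometries is OrbMol v2, which is a neural network potential. Opening the carboxylate chelate comes before this step and is not in the barrier.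

The forecaster had the structures, the kind of step and a remark on the starting form, and no number. The cationic metal looked fairly electron-poor, with plain cyclopentadienyl donating less than a permethylated ring, so Rh1 should grip C5 firmly and make H5 acidic, while N3 already held the substrate for a metallacycle with little strain and the free oxygen O2 stood poised to reach H5. The start was already a side-on pre-complex, so most of the cost of opening the chelate counted as paid, and the nucleophilic carbon of the electron-rich thiophene helped further. The bulky quinoxaline and the twist toward planarity charged only a little, which left a modest barrier. Trading a carboxylate-metal bond for a strong metal-aryl bond and an oxygen-hydrogen bond, at the price of an anionic oxygen donor, pointed to a slightly downhill step. At the transition state the forecaster pictured Rh1-C5 as nearly formed and C5-H5 as clearly stretched, with the proton roughly midway but still nearer carbon.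

Now we turn to the calculated path. OrbMol v2 approximates ωB97M-V/def2-TZVPD, and a small network taught at that level on similar steps corrected the electronic energies. We take the energies first. The scale is gas-phase electronic energy, from the starting form. We find a saddle point 5.0 kcal/mol above the start. A single starting conformer stands behind the barrier. The forecast of 9.0 kcal/mol for the barrier turned out 4.0 kcal/mol too high. Zero-point energy is missing from the electronic energies, while a hydrogen moves in this step. Counted from the start, the final form is 14.7 kcal/mol lower, which leaves a return barrier of 19.7 kcal/mol. For the end minus the start the forecast was -4.0 kcal/mol, 10.7 kcal/mol too high.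

We walk around the metal next. Before the step Rh1-O4 is 2.02 Å, at the saddle point 2.06 Å, after the step 2.14 Å. Rh1-C5 is 2.49 Å before the step, 2.19 Å in the transition structure and 2.02 Å after the step. The guess of 2.18 Å for Rh1-C5 in the transition structure proved 0.01 Å too short. The angle N3-Rh1-C5 is 78° at the saddle point and 79° after the step. At the transition state the angle O4-Rh1-C5 comes to 100°.

The moving proton comes last on our board. H5-O2 goes from 1.38 Å at the saddle to 0.98 Å after the step. At the transition state the angle C5-H5-O2 comes to 169°. Before the step C5-H5 is 1.08 Å, at the saddle point 1.28 Å. For C5-H5 at the saddle point the forecast came to 1.33 Å, 0.05 Å too long.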